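The question is which way round the alkyne `N#C[C:2]#[CH:5]` adds across the diene `c1ccc([C:4]2=[CH:6][CH:9]=[CH:1]C2)cc1`, and what a calculation can say about the two orientations.

The answer starts from what the two paths share. The diene is a five-membered ring. C4 carries the phenyl group and is double-bonded to C6, C6 is joined to C9, C9 is double-bonded to C1, and a methylene group links C1 back to C4. In the alkyne, C2 carries the cyano group, C5 carries a hydrogen, and a triple bond joins the two. On either path the ends of the diene, C1 and C4, each take one alkyne carbon, and two bonds form. C1-C9 and C6-C4 drop to single bonds, C9-C6 rises to a double bond, and C2-C5 drops to a double bond. C1, C9, C6, C4 and the two alkyne carbons close a six-membered ring, and the methylene group stays on C1 and C4 as a bridge. At each transition state the reacting atoms form a ring of six atoms.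

The paths part over which alkyne carbon goes to which end of the diene. The meta path is `c1ccc([C:4]2=[CH:6][CH:9]=[CH:1]C2)cc1.N#C[C:2]#[CH:5]>>N#C[C:2]1=[CH:5][C@@:4]2(c3ccccc3)C[C@@H:1]1[CH:9]=[CH:6]2`: C1-C2 and C4-C5 form, and the phenyl-bearing C4 bonds to the hydrogen-bearing C5. The ortho path is `c1ccc([C:4]2=[CH:6][CH:9]=[CH:1]C2)cc1.N#C[C:2]#[CH:5]>>N#C[C:2]1=[CH:5][C@@H:1]2C[C@@:4]1(c1ccccc1)[CH:6]=[CH:9]2`: C1-C5 and C4-C2 form, and the phenyl-bearing C4 bonds directly to the cyano-bearing C2. Three things are open. What does each new pair of bonds look like at its saddle point? How high is each barrier from the separated molecules? Does the calculation separate the two orientations?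

Bond orders are Wiberg bond orders in the IAO basis, at B3LYP-D3(BJ)/def2-SVP.

Taking the meta path, the optimised saddle point shows C1-C2 at 2.31 Å and C4-C5 at 2.14 Å at the meta transition state. Measured by bond order, C1-C2 has covered 29% of the way to its product bond order, and C4-C5 has covered 38% of the way to its product bond order.

Turning to the ortho path, its saddle point has C1-C5 at 2.00 Å and C4-C2 at 2.76 Å at the ortho transition state. In bond order, C1-C5 has covered 45% of the way to its product bond order, while C4-C2 has covered 14% of the way to its product bond order.

Now the energies. From here on, what follows is electronic energy at ωB97M-V/def2-TZVP on geometries from B3LYP-D3(BJ)/def2-SVP in the gas phase, with each barrier counted from the separated molecules, wherever nothing else is named. How high are the two barriers? The barrier in electronic energy above the separated molecules at ωB97M-V/def2-TZVP//B3LYP-D3(BJ)/def2-SVP in the gas phase on the ortho path, 15.1 kcal/mol, and that on the meta path, 15.0 kcal/mol, are about the same. Expressed as a single gap, the barrier in electronic energy above the separated molecules at ωB97M-V/def2-TZVP//B3LYP-D3(BJ)/def2-SVP in the gas phase of the meta path and that of the ortho path lie 0.1 kcal/mol apart, which counts as about the same. On the question of orientation, the meta path and the ortho path lie too close to name a winner.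

What then sets the two saddle points apart? One question concerns the pair of new bonds within the ortho structure, and there C1-C5 is further along than C4-C2 at the ortho transition state. A second concerns the place of each saddle point along its path: the transition state is early in both paths.

What of the two products, which differ in where the cyano group stands relative to the phenyl-bearing carbon? The reaction energy in electronic energy between the separate, relaxed molecules of the two sides at ωB97M-V/def2-TZVP//B3LYP-D3(BJ)/def2-SVP in the gas phase on the ortho path, -37.7 kcal/mol, and that on the meta path, -37.7 kcal/mol, are about the same.

One last pair of barriers comes from the method used for the geometries themselves: the barrier in electronic energy above the separated molecules at B3LYP-D3(BJ)/def2-SVP in the gas phase on the ortho path, 7.6 kcal/mol, is lower than that on the meta path, 11.4 kcal/mol.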